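Which bonds change in this step, and what stands on each side of it?

In `C[C@@H:2]1[CH:4]=[C:9](Cl)[CH2:6][S:1]1(=O)=O>>C/[CH:2]=[CH:4]/[C:9](Cl)=[CH2:6].O=[S:1]=O`, a methyl group and one hydrogen sit on C2, two hydrogens sit on C6, two oxygens sit on S1, and a chlorine sits on C9, the ring neighbour of C6. As drawn, from left to right, this step is a cheletropic loss of sulfur dioxide from a 3-sulfolene to a diene.

The reactant is a five-membered ring of one sulfur and four carbons. C2 is a stereocentre in that ring. The product side holds two separate molecules: sulfur dioxide, made of S1 and its two oxygens, and an open-chain diene built on C2, C4, C9 and C6. C2-S1 breaks, and C6-S1 breaks. C2-C4 rises to a double bond, and across it the methyl group and C9 are drawn trans. C9-C6 rises to a double bond, which makes C6 a methylene end. C4-C9 drops to a single bond.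

The two levels differ in how the energy is computed, not in the structures: the geometries are those of B3LYP-D3(BJ)/def2-SVP; all energies are electronic energies in the gas phase; reaction energies are differences between the separate, relaxed molecules of the two sides. This step's reaction energy reads -2.2 kcal/mol at B3LYP/def2-SVP and 5.6 kcal/mol at B3LYP-D3(BJ)/def2-SVP; that is a shift of +7.8 kcal/mol; so the reaction energy changes sign with the level. Over 493 counted steps of this class, the median shift is +7.6 kcal/mol and eight of ten fall between +6.3 kcal/mol and +10.1 kcal/mol; this step is among those counted and lies inside that span. As to a further step of the class, the estimate of the reaction energy at B3LYP-D3(BJ)/def2-SVP is the value at B3LYP/def2-SVP plus 7.6 kcal/mol, give or take 2.5 kcal/mol, as far as that span reaches from the median; that margin is on the change of level alone. For this step the rule yields -2.2 kcal/mol plus 7.6 kcal/mol, that is 5.4 kcal/mol; the value computed at B3LYP-D3(BJ)/def2-SVP is 5.6 kcal/mol; the difference, 0.2 kcal/mol, is inside the margin. With the geometries unchanged, a better level, ωB97M-V/def2-TZVP, gives this step a reaction energy of +14.9 kcal/mol.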